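`C=C[C:9]#[N+:2][O-:5].O=C1CCC[CH:6]=[C:4]1Cl`

Two bonds have to be made: C9-C6 forms and O5-C4 forms. No bond of either partner breaks outright. C9-N2 drops to a double bond and C6-C4 drops to a single bond, as the drawings show.

The partners are `C=C[C:9]#[N+:2][O-:5]` and `O=C1CCC[CH:6]=[C:4]1Cl`. In the first, C9 carries a vinyl group and is triply bonded to N2, which bears the positive formal charge; O5 bears the negative one. In the second, C6 and C4 are the two alkene carbons of a six-membered ring; C4 holds the chlorine and stands next to the carbonyl carbon, while C6 holds a hydrogen. The product is `C=C[C:9]1=[N:2][O:5][C@:4]2(Cl)C(=O)CCC[C@H:6]12`, in which C9, N2, O5, C4 and C6 make up a new five-membered ring sharing an edge with the six-membered one. At the transition state the reacting atoms form a ring of five atoms.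

Three questions are open. How high is the climb? Where on the path does the top lie? Do C9-C6 and O5-C4 close together, or one after the other?

Two conventions come first. For the energies, the level is B3LYP-D3(BJ)/def2-SVP in the gas phase and the energies are given in electronic energy, unless something else is named; a barrier is counted from the complex of the two partners. For the bonds, the bond orders are of Wiberg's kind, in the IAO basis.

What do the two gaps between the partners look like close to the top of the path? The things to look at are the carbon-carbon distance at one end of the three-atom unit and the oxygen-carbon distance at the other, each with its bond order. In the calculation, 26% into the stretch of the path in which the bonds change, the electronic energy at B3LYP-D3(BJ)/def2-SVP in the gas phase stands at 15.7 kcal/mol above the complex of the two partners; C9-C6 is 2.14 Å long (bond order 0.32), O5-C4 is 2.48 Å long (0.15).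

Where exactly does the saddle point stand? By the computed path, the transition state comes at 27% of the stretch of the path in which the bonds change.

How high is it? The optimised saddle point corresponds to a 15.6 kcal/mol barrier in electronic energy above the complex of the two partners at B3LYP-D3(BJ)/def2-SVP in the gas phase. A second treatment on the same geometries yields an 18.4 kcal/mol barrier in electronic energy above the complex of the two partners at ωB97M-V/def2-TZVP//B3LYP-D3(BJ)/def2-SVP in the gas phase.

What is the sequence of the two closures over the whole stretch? Followed from end to end, along the path O5-C4 lags behind C9-C6.

What remains to look at is the product end. There the same two contacts are to be read again, and with them the energy of the ring that has closed. Close to the end, 97% into the stretch of the path in which the bonds change, the electronic energy at B3LYP-D3(BJ)/def2-SVP in the gas phase stands at 23.8 kcal/mol below the complex of the two partners; C9-C6 is 1.53 Å long (bond order 0.96), O5-C4 is 1.58 Å long (0.83).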